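`C[SiH:2](C)[O:7]/[CH:8]=[CH:5]\[CH:6]=[N:1]\C1CC1>>C[SiH:2](C)[N:1](C1CC1)/[CH:6]=[CH:5]\[CH:8]=[O:7]`

`CCC/[N:1]=[CH:6]/[CH:5]=[CH:8]\[O:7][SiH:2](C)C>>CCC[N:1](/[CH:6]=[CH:5]\[CH:8]=[O:7])[SiH:2](C)C`

As drawn, from left to right, either reaction is a 1,5-shift of a silyl group from oxygen to nitrogen.

What stays the same in both reactions is the chain of five atoms O7, C8, C5, C6 and N1, and the silyl group attached to it. In the reactants of the cyclopropyl member and the propyl member, Si2 carries one hydrogen and two methyl groups and is bonded to O7. C8 and C5 are joined by a double bond, C5 and C6 by a single bond, and C6 and N1 by a double bond, so each molecule is a silyl enol ether joined to an imine. In both members one bond forms, N1-Si2, and one breaks, O7-Si2. Along the chain the drawn double and single bonds exchange places: C8-O7 rises to a double bond, C5-C8 drops to a single bond, C6-C5 rises to a double bond, and N1-C6 drops to a single bond. The one group that is changed is the substituent on N1, the atom at which the new bond to silicon forms. In the cyclopropyl member that substituent is a ring of three carbon atoms, attached through one ring carbon; in the propyl member it is an open chain of three carbon atoms, attached through its end carbon. Each product is an aldehyde at C8, with the double bond between C5 and C6 and with N1 bearing the silyl group and its substituent.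

The energies at both levels rest on the geometries optimised at B3LYP-D3(BJ)/def2-SVP; the numbers compared are electronic energies in the gas phase; both members' barriers are counted from the reactant at its lowest located minimum; no lower barrier is named where the two lie within 1.0 kcal/mol. The cyclopropyl member's barrier stands at 9.7 kcal/mol and the propyl member's at 4.5 kcal/mol at M06-2X/def2-TZVP: the two lie 5.2 kcal/mol apart, and the propyl member has the lower barrier. The barriers at ωB97M-V/def2-TZVP are 8.0 kcal/mol for the cyclopropyl member and 3.4 kcal/mol for the propyl member: the propyl member has the lower barrier, by 4.6 kcal/mol. Set against M06-2X/def2-TZVP, ωB97M-V/def2-TZVP moves the cyclopropyl member's barrier by -1.7 kcal/mol and the propyl member's by -1.1 kcal/mol; the gap between the two, counted as the propyl member's barrier less the cyclopropyl member's, changes from -5.2 kcal/mol to -4.6 kcal/mol, by 0.6 kcal/mol. Among 72 counted pairs that 62 reactions of the class form, a barrier's move has a median size of 1.3 kcal/mol, a gap's move one of 0.4 kcal/mol, and eight of ten gaps move by no more than 0.7 kcal/mol; of the 51 pairs whose gap is called at M06-2X/def2-TZVP, the order at ωB97M-V/def2-TZVP is the same in 50, the reverse in none and too close to call in 1; the count takes in this pair too. Where a further pair of the class comes in, take the gap at M06-2X/def2-TZVP as the estimate of the gap at ωB97M-V/def2-TZVP, usually to within 0.7 kcal/mol; against a gap's 0.4 kcal/mol, a barrier's own median move is 1.3 kcal/mol: twice as much or more; the 0.7 kcal/mol comes from the spread of the gaps' moves and says nothing of the error of either level. Here the gap moves by 0.6 kcal/mol, which is within the allowance of 0.7 kcal/mol; and the order stands: the lower barrier is the propyl member's at M06-2X/def2-TZVP and at ωB97M-V/def2-TZVP.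

How often such an estimate holds was counted on some computed cases of the class; for further cases it may hold less often.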